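The question asks which bonds change in the step `C[CH2:7][C@@H:4](CC(F)(F)F)[N+:3](C)(C)[O-:2]>>C/[CH:7]=[CH:4]/CC(F)(F)F.C[N:3](C)[OH:2]` and where its barrier stands within its class.

N3 sits on C4 and carries a formal positive charge, two methyl groups and O2, which carries a formal negative charge. The reactant is an amine oxide. C4 is a stereocentre as drawn; besides N3 it bears one hydrogen and a methylene group that ends in a trifluoromethyl group. Its neighbour C7 bears a methyl group and two hydrogens, one of them H7. As drawn, from left to right, this step is a Cope elimination.

H7 passes from C7 to O2: the H7-O2 bond forms and the C7-H7 bond breaks. The C4-N3 bond breaks in the same step, and C7-C4 rises to a double bond. One product is `C/[CH:7]=[CH:4]/CC(F)(F)F`, an alkene drawn trans, with the methyl group on C7 and the methylene group on C4. The other product is `C[N:3](C)[OH:2]`, a neutral hydroxylamine in which O2 bears the former H7.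

Every barrier is taken from the reactant at its lowest located minimum; the structures are the gas-phase ones throughout, and a solvent model is laid on them in single-point calculations; all barriers rest on electronic energies from B3LYP-D3(BJ)/def2-SVP. This step's barrier is 17.3 kcal/mol in the gas phase and 21.5 kcal/mol in a conductor-like polarizable continuum model of acetonitrile: a change of +4.2 kcal/mol. In the class as counted, 86 steps, eight of ten shifts lie from +2.5 kcal/mol to +5.6 kcal/mol, around a median of +4.5 kcal/mol; this step is one of the counted; it lies within that span. With a further step of the class in view, add 4.5 kcal/mol to the value in the gas phase, and the result estimates that step's barrier in the conductor-like model of acetonitrile, the margin being 2.0 kcal/mol, the farthest that the span runs from its median; that margin is on the change of medium alone. With this step's own numbers the rule reads 17.3 kcal/mol plus 4.5 kcal/mol, or 21.8 kcal/mol; in the conductor-like model of acetonitrile the calculation finds 21.5 kcal/mol, a distance of 0.3 kcal/mol, inside the margin; without the 4.5 kcal/mol of the rule the gap is 4.2 kcal/mol. This step's gas-phase barrier is better taken from ωB97M-V/def2-TZVP, which on the same geometries gives 26.7 kcal/mol.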